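`CO[C:7]1=[CH:11][C@H:10]2[O:9][C:1](=O)[C@@H:3]1[C:2](C)=[C:6]2C(F)(F)F`

Read the left side by its substituents: a methoxy group on C7 and a methyl group on C2 flank C3, and a trifluoromethyl group on C6 stands next to C10, in the step as drawn: `CO[C:7]1=[CH:11][C@H:10]2[O:9][C:1](=O)[C@@H:3]1[C:2](C)=[C:6]2C(F)(F)F>>CO[c:7]1[cH:11][cH:10][c:6](C(F)(F)F)[c:2](C)[cH:3]1.O=[C:1]=[O:9]`.

As drawn, from left to right, this step is a retro-Diels-Alder loss of carbon dioxide from the bicyclic adduct of a 2-pyrone and an alkyne.

The one molecule on the left is a bicycle with C3 and C10 as its bridgeheads, each carrying one hydrogen. Three two-atom bridges run between them: C7 and C11, joined by a double bond; C2 and C6, joined by a double bond; and the lactone bridge of C1 and O9, where C1 also carries a carbonyl oxygen. On the right stand two molecules. One is a benzene ring made of the four carbons of the two alkene bridges and the two bridgeheads. The other is carbon dioxide, made of C1, O9 and the carbonyl oxygen.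

Two bonds break: C3-C1 and C10-O9. Each of them ties a bridgehead to the lactone bridge. No new bond joins atoms that were apart on the left. O9-C1 gains double-bond character: it is drawn single in the bicycle and double in carbon dioxide. C3-C7, C3-C2, C11-C10 and C10-C6, all drawn single on the left, gain double-bond character as ring bonds of the benzene ring. C7-C11 and C2-C6, drawn double on the left, become ring bonds of that benzene ring as well. C1 ends with two oxygens as its only neighbours.

For both reaction energies the reactant side's energy is taken off the product side's: a difference between the separate, relaxed molecules of the two sides; in this class one molecule becomes two; the level is B3LYP-D3(BJ)/def2-SVP in the gas phase, for geometries and harmonic frequencies too; free energies are for ideal gases at 298.15 K, each species at 1 atm. The correction of this step is -13.4 kcal/mol: its reaction energy is -44.5 kcal/mol in electronic energy and -57.9 kcal/mol in free energy. One molecule ends as two, so vibration has turned into free motion: the entropy term alone comes to -12.0 kcal/mol; beside the entropy term stands -1.4 kcal/mol of zero-point energy and thermal enthalpy. For the 8,144 computed steps of whatever class in which one molecule becomes two, the largest with 24 non-hydrogen atoms, the correction has a median of -15.1 kcal/mol, and four in five lie between -17.1 kcal/mol and -13.3 kcal/mol; a step of an unknown class can go by this: take 15.1 kcal/mol off its electronic reaction energy, give or take 2.0 kcal/mol. The margin is too narrow for some kinds of splitting, though, which take off about 18 kcal/mol. Narrowed to this class (367 counted steps) the median correction is -13.5 kcal/mol and four in five fall between -14.4 kcal/mol and -12.9 kcal/mol; the step told here stands inside that range. The class's rule gives a further step's reaction energy in free energy as its electronic reaction energy less 13.5 kcal/mol, give or take 0.9 kcal/mol, as far as that range reaches from the median; a margin here is on the correction alone, not on the reaction energy's own accuracy. For this step the coarser estimate is -59.6 kcal/mol, the computed value -57.9 kcal/mol: 1.7 kcal/mol away, inside the coarser rule's margin of 2.0 kcal/mol. With the class known, -44.5 kcal/mol less 13.5 kcal/mol comes to -58.0 kcal/mol, which leaves 0.1 kcal/mol to the computed -57.9 kcal/mol, inside the class's margin of 0.9 kcal/mol; on this step the class's rule is the closer of the two.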